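Which bonds change in this ring, and how high is the barrier of the step?

Let us begin with the groups on the drawing, `CC[C:7]1=[CH:3][C@@H:2](C)[N:9]=[N:1][CH2:4]1>>CC[C:7](/[CH:3]=[CH:2]/C)=[CH2:4].[N:9]#[N:1]`. C2 carries a methyl group and one hydrogen, and it is the one stereocentre of the reactant. Its neighbour C3 carries one hydrogen. C7 carries the ethyl group, and its neighbour C4 carries two hydrogens and no other group. As drawn, from left to right, this step is a retro-Diels-Alder loss of dinitrogen from a 3,6-dihydropyridazine to a diene.

The reactant, `CC[C:7]1=[CH:3][C@@H:2](C)[N:9]=[N:1][CH2:4]1`, is a six-membered ring that runs C7, C3, C2, N9, N1, C4 and back to C7. Two double bonds stand in it, one between C7 and C3 and one between N9 and N1. The two nitrogens bear no group of their own: each has one bond to carbon, N9 to C2 and N1 to C4. C2 and C4 stand apart in the ring, linked through C3 and C7 on one side and through the two nitrogens on the other.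

The two links to carbon are what the step removes: C2-N9 breaks and C4-N1 breaks. In the same step, C2-C3 rises to a double bond, C7-C4 rises to a double bond, C3-C7 drops to a single bond, and N1-N9 rises to a triple bond.

The step gives two molecules. `N#N` is dinitrogen, with no carbon on it. `[CH2:4]=[C:7](/[CH:3]=[CH:2]/C)CC` is an open-chain diene: C4 is now a methylene end, C7 bears the ethyl group beside it, and the methyl group on C2 stands trans to C7 across the new double bond. The stereocentre at C2 is gone.

The geometries come from B3LYP-D3(BJ)/def2-SVP; the barriers, electronic energies in the gas phase, count from the reactant at its lowest located minimum. From B3LYP-D3(BJ)/def2-SVP to ωB97M-V/def2-TZVP this step's barrier goes from 9.8 kcal/mol to 13.3 kcal/mol: by +3.5 kcal/mol. Of its class 326 steps are computed alike: for them that move has a median of +3.3 kcal/mol, and eight of ten lie between +2.5 kcal/mol and +4.4 kcal/mol: this step lies inside that span. Add the class's median to a barrier at B3LYP-D3(BJ)/def2-SVP: in eight of ten or more of these steps the sum lay within 1.1 kcal/mol of the barrier at ωB97M-V/def2-TZVP; on a next step of the class allow for as much. On this step itself 9.8 kcal/mol with the median added gives 13.1 kcal/mol, 0.2 kcal/mol from the 13.3 kcal/mol at ωB97M-V/def2-TZVP: within that allowance.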